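How far along its path does the saddle point of this step lie, and does that go with the other steps of its kind?

Begin at the reactant end of the path, before any bond has started to change, and read the drawing from left to right: `COC(=O)c1ccc([N:2]([SiH3:7])[C:6](C)=[O:8])cc1>>COC(=O)c1ccc(/[N:2]=[C:6](\C)[O:8][SiH3:7])cc1`. As drawn, from left to right, this step is a 1,3-shift of a silyl group from nitrogen to oxygen.

Take the molecule on the left. It is an amide whose nitrogen, N2, carries three groups: a silyl group, which is Si7 with its three hydrogens; a benzene ring; and the carbonyl carbon C6. That carbon bears a methyl group and is doubly bonded to O8, which has no other partner. So the carbon and oxygen at this end form an acetyl group on N2. The benzene ring bears a methyl ester group para to N2. None of the ester's atoms is labelled, and none of its bonds is on the list of those that change.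

Now the molecule on the right, a silyl imidate with the same atoms as the reactant. Here N2 carries the benzene ring and a double bond to C6. The carbon C6 still bears its methyl group and is singly bonded to O8. The silyl group now stands on O8.

Walk from one drawing to the other, one bond at a time. The bond Si7-O8 forms. The bond Si7-N2 breaks. One bond is made and one is lost, and both of them involve the same silicon. Then look at the two bonds that link the other reacting atoms. The bond N2-C6 rises to a double bond, and the bond C6-O8 drops to a single bond.

N2 and O8 are both attached to C6, so the silyl group passes between two neighbours of one carbon. The carbon C6 keeps the same three neighbours throughout: N2, O8 and the methyl group. The silicon keeps its three hydrogens, and the benzene ring stays on N2 with its ester group. Four atoms carry all the change: Si7, N2, C6 and O8.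

Energies are electronic, at B3LYP-D3(BJ)/def2-SVP in the gas phase, counted from the minimum at the reactant end of the path; how far a bond has come means the share made of its change in Wiberg bond order between the path's two ends. This step's barrier is 11.7 kcal/mol and its reaction energy +1.9 kcal/mol. At the saddle point Si7-O8 measures 1.94 Å (bond order 0.44) and Si7-N2 measures 2.04 Å (bond order 0.46). On the mean the two forming and breaking bonds have come 52% of their way at the saddle point; the 46 steps of its class computed alike show a median of 51%, eight of ten between 48% and 55%: this step lies inside that span. Halved at the median of their reaction energies, +9.2 kcal/mol, these steps show a median of 49% at the saddle points of the less uphill half and of 53% in the other half: in this class the bonds have come less far at the saddle points of the less uphill steps; this step is of the less uphill half. Its class beside two others computed alike, in the order of their median reaction energies; each gives that median and the median of how far the bonds have come at the saddle points: a retro-Diels-Alder loss of dinitrogen from a 3,6-dihydropyridazine to a diene, 274 steps: -31.5 kcal/mol, 38%; a transfer of two hydrogens from formic acid to an imine, drawn as one step, 37 steps: -17.3 kcal/mol, 50%; this step's class, 46 steps: +9.2 kcal/mol, 51%. Eight of ten or more of the steps of this step's class keep within 4 points of its median; allow for as much on a next step of the class; less far the less uphill that next step is.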